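`CC(C)/[CH:2]=[S+:4]/[O-:5].C[C:8](C1CC1)=[CH2:1]`

Two new bonds have to be made here, C2-C1 and O5-C8, and a five-membered ring closes through C2, S4, O5, C8 and C1. C2-S4 drops to a single bond, and C1-C8 drops to a single bond too. One partner, `CC(C)/[CH:2]=[S+:4]/[O-:5]`, is shared by both reactions: an isopropyl group on C2, then sulfur S4 and oxygen O5. The other partner is an alkene with a methylene end, C1, and a substituted end, C8, which carries a methyl group and the group that varies. In `[CH2:1]=[C:8](C)C1CC1` that group is cyclopropyl; in `[CH2:1]=[C:8](C)C(F)(F)F` it is trifluoromethyl. Nothing else changes between the two reactions. The varied group sits directly on a reacting atom: C8 gains the new bond to O5.

Three questions are open for anyone about to run these two. How high is the barrier for each alkene? Does the swap on C8 reach the other new bond, C2-C1, or only O5-C8? And what happens to the charges around it?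

For the energies below, energies are given in electronic energy at ωB97M-V/def2-TZVP//B3LYP-D3(BJ)/def2-SVP in the gas phase, unless something else is named, and a barrier is counted from the separated molecules. Going from the cyclopropyl member to the trifluoromethyl member raises the barrier in electronic energy above the separated molecules at ωB97M-V/def2-TZVP//B3LYP-D3(BJ)/def2-SVP in the gas phase by 1.6 kcal/mol, from 16.5 kcal/mol to 18.1 kcal/mol.

Next come the two transition states, where the reacting atoms form a ring of five atoms, endo in each member. Endo and exo go by the alkene's methyl group here, and not by the group that is varied. Charges are IAO charges and bond orders are Wiberg bond orders in the IAO basis, at B3LYP-D3(BJ)/def2-SVP. The varied group stands on C8. The bond to ask about now is O5-C8, set against C2-C1. How do these two compare in the cyclopropyl member? C2-C1 is further along than O5-C8 at the transition state of the cyclopropyl member. Then how evenly do the two new bonds grow in each member? The synchronicity at the transition state of the trifluoromethyl member, 0.82, is larger than that at the transition state of the cyclopropyl member, 0.73. Several other measures stand side by side in the pair: the two members are about the same in the mean share of their change in bond order that the two forming bonds have made, the charge on C2 and the charge on C1, all at the transition state. As for the place on the path, the transition state is early in both members. Now the atom that carries the group: the charge on C8 at the transition state of the cyclopropyl member, 0.10 e, is more positive than that at the transition state of the trifluoromethyl member, 0.03 e.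

Where does each reaction end up? The reaction energy in electronic energy between the separate, relaxed molecules of the two sides at ωB97M-V/def2-TZVP//B3LYP-D3(BJ)/def2-SVP in the gas phase for the cyclopropyl member, -38.6 kcal/mol, and that for the trifluoromethyl member, -37.8 kcal/mol, are about the same. The method used for the geometries gives its own pair of barriers, and there the barrier in electronic energy above the separated molecules at B3LYP-D3(BJ)/def2-SVP in the gas phase for the cyclopropyl member, 6.0 kcal/mol, and that for the trifluoromethyl member, 6.9 kcal/mol, are about the same.

Back at the transition states, the partner of C8 in the new bond is O5, the oxygen drawn with a formal negative charge in `CC(C)/[CH:2]=[S+:4]/[O-:5]`. The charge on O5 at the transition state of the trifluoromethyl member, -0.72 e, is more positive than that at the transition state of the cyclopropyl member, -0.77 e. Does the charge on O5 go along with the barrier here?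

In this pair the lower barrier in electronic energy above the separated molecules at ωB97M-V/def2-TZVP//B3LYP-D3(BJ)/def2-SVP in the gas phase goes with the more negative charge on O5 at the transition state.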